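Seeing `C[B:7](C)[C@H:2]1[CH:6]=[CH:1][CH:4]=[C:3]1c1ccccc1F>>C[B:7](C)[C@@H:6]1[CH:2]=[C:3](c2ccccc2F)[CH:4]=[CH:1]1`, the forecaster thought at once that boron would leave C2 for the neighbouring C6. As drawn, from left to right, this step is a [1,5]-sigmatropic shift of a boryl group around a cyclopentadiene ring.

What can be read off the drawing alone? B7 carries two methyl groups and stands on C2 of the cyclopentadiene ring, and C3 bears a fluorophenyl group. On the left the ring has its double bonds at C6-C1 and C4-C3; on the right they stand at C2-C3 and C1-C4. B7-C6 forms and B7-C2 breaks in the same step. C2-C3 and C1-C4 each rise to a double bond, and C6-C1 and C4-C3 each drop to a single bond.

What did the forecaster make of these structures? The forecaster reasoned that the empty p orbital on boron would engage the pi system of the ring. The forecaster pictured a three-centre bridge at the transition state. Boron should be bound partially to both carbons there. The forecaster argued that an electron-deficient boron and a ring able to spread the developing negative charge should make the shift easy. The forecaster guessed a figure for the barrier on those grounds. The forecaster judged the shift nearly symmetric, so boron should be almost equidistant from C2 and C6. Both partial bonds were expected to be stretched beyond a normal boron-carbon single bond, with the breaking bond a touch longer than the forming one. The forecaster concluded that the transition state should lie centrally between reactant and product.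

What does the optimised structure have to say? Take the bond that must go. It starts as B7-C2 at 1.61 Å at the reactant end of the path and stands as B7-C2 at 1.82 Å at the transition state. The forecast of 1.98 Å for B7-C2 is 0.16 Å longer than the calculated value.

Now the bond that has to form. Its final value in the calculation is B7-C6 at 1.62 Å at the product end of the path, and on the way there the path passes B7-C6 at 1.76 Å at the transition state. The forecast of 1.95 Å for B7-C6 is 0.19 Å longer than the calculated value. B7-C2 at the transition state, 1.82 Å, is longer than B7-C6, 1.76 Å.

Lengths leave a question open: how much bond is present at that point? The scale has to be fixed for that, and the bond orders are of Wiberg's kind, in the IAO basis and the charges are IAO charges, at B3LYP-D3(BJ)/def2-SVP. The two bonds on boron show a B7-C6 bond order of 0.58 at the transition state and a B7-C2 bond order of 0.47. One pair of ring bonds comes to a C2-C3 bond order of 1.29 and a C1-C4 bond order of 1.52. The other pair comes to a C6-C1 bond order of 1.23 and a C4-C3 bond order of 1.33.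

Has charge moved on the three atoms involved? Boron runs from B7 with a charge of 0.35 e at the reactant end of the path to B7 with a charge of 0.29 e at the transition state. The carbon that boron leaves has C2 with a charge of -0.23 e at the reactant end of the path and then C2 with a charge of -0.18 e at the transition state. The carbon that boron goes to has C6 with a charge of -0.14 e at the reactant end of the path and then C6 with a charge of -0.20 e at the transition state.

How far has each bond travelled between the two ends of the path? B7-C6 has made 64% of its change in bond order, and B7-C2 has made 55% of its change in bond order. The two forming and breaking bonds have made 59% of their change in bond order on average. What kind of transition state is this, then? The blind forecast that the transition state would be central holds: this is a central transition state.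

That leaves the energies, and their terms must be clear. Energies come next, and what follows is electronic energy at ωB97M-V/def2-TZVP on geometries from B3LYP-D3(BJ)/def2-SVP in the gas phase wherever nothing else is named, with each barrier counted from the reactant at its lowest located minimum. What separates the two ends of the step? The calculation returns a 2.7 kcal/mol reaction energy in electronic energy between the separate, relaxed molecules of the two sides at ωB97M-V/def2-TZVP//B3LYP-D3(BJ)/def2-SVP in the gas phase.

Does a continuum medium alter the climb? Going from the gas phase to the SMD (solvation model based on density) continuum model of toluene at B3LYP-D3(BJ)/def2-SVP, in electronic energy, moves the barrier, counted from the reactant at its lowest located minimum, by 0.1 kcal/mol, which counts as about the same. Going from the gas phase to the SMD (solvation model based on density) continuum model of acetonitrile at B3LYP-D3(BJ)/def2-SVP, in electronic energy, moves the barrier, counted from the reactant at its lowest located minimum, by 0.2 kcal/mol, which counts as about the same.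

One question remains, and it is the one a sceptic asks of any single figure: how high is the climb, level by level? In the calculation, the barrier in electronic energy above the reactant at its lowest located minimum in the gas phase, always with the saddle point and the minima on both sides as optimised at B3LYP-D3(BJ)/def2-SVP, comes to 6.0 kcal/mol at B3LYP-D3(BJ)/def2-SVP, 6.3 kcal/mol at B3LYP-D3(BJ)/def2-TZVP, 4.4 kcal/mol at M06-2X/6-31G(d), 5.7 kcal/mol at ωB97X-D/6-311+G(d,p) and 4.7 kcal/mol at ωB97M-V/def2-TZVP. The blind forecast of 14.0 kcal/mol for the barrier in electronic energy above the reactant at its lowest located minimum at ωB97M-V/def2-TZVP//B3LYP-D3(BJ)/def2-SVP in the gas phase lies 9.3 kcal/mol over the calculated value.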